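What happens in this step, `c1ccc(CCc2nn(-c3ccccn3)c(OC[CH:9]=[CH2:7])[c:4]2)cc1>>c1ccc(CCc2nn(-c3ccccn3)c3[c:4]2[C@@H:9]([CH2:7])CO3)cc1`, and how high is its barrier?

Begin with the groups around the reacting atoms on the left side. C4 is a ring carbon that carries an unpaired electron and no hydrogen. Its ring has five members, two of them nitrogens, and one of those nitrogens bears a pyridyl group. One neighbour of C4 carries the phenylethyl chain. The other neighbour carries an oxygen, and that oxygen bears the allyl group. C7-C9 is the double bond of this allyl group: C9 is its inner carbon and C7 its terminal methylene.

Now look at the right side. C4 is bonded to C9, a new ring closes through the oxygen, and C7 is a methylene on C9 that carries the unpaired electron. So one bond forms, C9-C4, and C7-C9 turns into a single bond.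

As drawn, the step is an attack of an aryl radical on an allyl group that makes a five-membered ring.

This leaves some open questions. At the saddle point, how far apart are C9 and C4, and how long is C7-C9? The calculation shows C9-C4 of length 2.27 Å at the saddle and a C7-C9 distance of 1.35 Å at the transition state. For the allyl bond, compare a C7-C9 distance of 1.32 Å at the reactant end with C7-C9 at 1.48 Å at the path's product end. The new bond stands at a C9-C4 distance of 1.51 Å at the product end of the path.

What is the barrier, then, and where does the step finish? Energies here use the setting: gas-phase electronic energy, with barriers counted from the reactant-side minimum. Both geometries and energies were computed with OrbMol v2, which is a neural network potential. For the height, the computation yields a barrier of 3.3 kcal/mol. The step closes with a reaction energy that comes to -31.9 kcal/mol from the first minimum to the last. The path started from one initial conformer. The potential imitates ωB97M-V/def2-TZVPD.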